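Notes to self on `[H]/[N:9]=[CH:7]/[CH:5]=[N:3]\[C:4](C)(N)[C:8](=O)O>>C/[C:4](N)=[N:3]\[CH:5]1[NH:9][CH:7]1[C:8](=O)O`. Start with what the drawing shows. In `[H]/[N:9]=[CH:7]/[CH:5]=[N:3]\[C:4](C)(N)[C:8](=O)O`, C4 is a saturated carbon carrying four different things: a methyl group, an amino group, the carboxylic acid carbon C8, and the imine nitrogen N3. N3 is double-bonded to C5, C5 is single-bonded to C7, and C7 is double-bonded to N9, which bears one hydrogen. C5 and C7 each carry one hydrogen.

Now the product, `C/[C:4](N)=[N:3]\[CH:5]1[NH:9][CH:7]1[C:8](=O)O`. C8 has left C4 and sits on C7, so C4-C8 breaks and C8-C7 forms. C5-N9 forms as well, which closes a three-membered ring made of C5, C7 and N9. C7-N9 drops to a single bond, C5-N3 drops to a single bond, and C4-N3 rises to a double bond. C4 keeps its methyl and amino groups and is now the carbon of an amidine unit; the acid group hangs on the small ring.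

At the saddle point the reacting atoms C4, N3, C5, N9, C7 and C8 form a ring of six atoms. All of this happens in the one step, with a whole acid group moving across.

Questions to keep open: how high is the barrier for shifting a carbon group like this, what does the reaction energy come to once a small ring has been made, and how far does the number depend on the level named beside it?

Convention before any number: unless something else is named, an energy here is an electronic energy at B3LYP-D3(BJ)/def2-SVP in the gas phase, and a barrier is counted from the minimum at the reactant end of the path. The saddle point and the minima on both sides were optimised there, and every other level is a single point on those structures.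

For the geometry's own level the calculation finds a barrier of 47.2 kcal/mol in electronic energy above the minimum at the reactant end of the path at B3LYP-D3(BJ)/def2-SVP in the gas phase. The product end comes with a reaction energy of -5.6 kcal/mol in electronic energy between the minima at the two ends of the path at B3LYP-D3(BJ)/def2-SVP in the gas phase.

Same level with the dispersion term left out: I get a barrier of 47.9 kcal/mol in electronic energy above the minimum at the reactant end of the path at B3LYP/def2-SVP//B3LYP-D3(BJ)/def2-SVP in the gas phase. On that term, at B3LYP-D3(BJ)/def2-SVP, in electronic energy, the D3(BJ) dispersion term moves the barrier, counted from the minimum at the reactant end of the path, by 0.8 kcal/mol, which counts as about the same. The matching product end has a reaction energy of -7.8 kcal/mol in electronic energy between the minima at the two ends of the path at B3LYP/def2-SVP//B3LYP-D3(BJ)/def2-SVP in the gas phase.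

Next level by name, the computed value is a barrier of 52.8 kcal/mol in electronic energy above the minimum at the reactant end of the path at M06-2X/def2-TZVP//B3LYP-D3(BJ)/def2-SVP in the gas phase. As a shift, set against B3LYP-D3(BJ)/def2-SVP, M06-2X/def2-TZVP//B3LYP-D3(BJ)/def2-SVP raises the barrier, counted from the minimum at the reactant end of the path, by 5.6 kcal/mol, both in electronic energy in the gas phase. Its product end shows a reaction energy of -8.1 kcal/mol in electronic energy between the minima at the two ends of the path at M06-2X/def2-TZVP//B3LYP-D3(BJ)/def2-SVP in the gas phase.

For the remaining level, the saddle point carries a barrier of 53.1 kcal/mol in electronic energy above the minimum at the reactant end of the path at ωB97M-V/def2-TZVP//B3LYP-D3(BJ)/def2-SVP in the gas phase. Alongside it stands a reaction energy of -5.6 kcal/mol in electronic energy between the minima at the two ends of the path at ωB97M-V/def2-TZVP//B3LYP-D3(BJ)/def2-SVP in the gas phase. As for the shift, set against B3LYP-D3(BJ)/def2-SVP, ωB97M-V/def2-TZVP//B3LYP-D3(BJ)/def2-SVP raises the barrier, counted from the minimum at the reactant end of the path, by 6.0 kcal/mol, both in electronic energy in the gas phase.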